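In `Cl[C:3]([CH:6]=[CH2:2])=[CH2:4].C[N:9](C)/[CH:8]=[CH:1]/C=O>>C[N:9](C)[C@H:8]1[CH2:4][C:3](Cl)=[CH:6][CH2:2][C@@H:1]1C=O` the bonds to be made are C2-C1 and C4-C8, and nothing has to be broken outright. The step drawn here, read from left to right, is a Diels-Alder reaction.

The diene `[CH2:2]=[CH:6][C:3](=[CH2:4])Cl` is a chain of four carbons, C4, C3, C6 and C2, with double bonds C3-C4 and C2-C6 joined through the single bond C6-C3. Its two ends, C4 and C2, are unsubstituted methylene ends; C3 carries the chlorine and C6 one hydrogen. The other molecule, `C[N:9](C)/[CH:8]=[CH:1]/C=O`, has one carbon-carbon double bond, C1-C8, drawn trans. C8 carries the dimethylamino group through N9, and one hydrogen; C1 carries the aldehyde group and one hydrogen.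

The labels give the pairing. C4, the methylene next to the chlorine-bearing carbon, bonds to C8, the carbon with the nitrogen. C2, the methylene next to C6, bonds to C1, the carbon with the aldehyde group. Three drawn double bonds change: C3-C4 drops to a single bond, C2-C6 drops to a single bond and C1-C8 drops to a single bond, while C6-C3 rises to a double bond. In the calculation the transition state is endo with the diene s-cis; six of the seven labelled atoms, C1, C2, C6, C3, C4 and C8, form a ring at that saddle point, and N9 stands outside it.

The product has a new ring of six carbons, closed by the two new bonds. Its one double bond is C3-C6, with the chlorine on C3. C8 and C1 are neighbouring stereocentres as drawn, bearing the dimethylamino group and the aldehyde group, and C4 and C2 are ring methylenes.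

Barriers from the separated molecules, in electronic energy, in the gas phase, on geometries optimised at B3LYP-D3(BJ)/def2-SVP. +0.6 kcal/mol: by so much this step's barrier moves from M06-2X/def2-TZVP, 25.7 kcal/mol, to ωB97M-V/def2-TZVP, 26.3 kcal/mol. In its class, 3,837 steps computed alike, the same change comes to +0.7 kcal/mol in the median and to between -0.2 kcal/mol and +1.2 kcal/mol in eight of ten: this step lies inside that span. What to allow for on a next step of this class computed alike: 0.9 kcal/mol around the barrier at M06-2X/def2-TZVP with the class's median added, as in eight of ten or more of these steps. On this step itself 25.7 kcal/mol with the median added gives 26.4 kcal/mol, 0.1 kcal/mol from the 26.3 kcal/mol at ωB97M-V/def2-TZVP: within that allowance; without the median added the miss is 0.6 kcal/mol; this step is itself among the 3,837 steps counted.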